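`Cl[C:1]1=[CH:9]C[CH:7]=[CH:8]1.C/[N:4]=[CH:2]/c1cccc(F)c1`

Which bonds have to be made and broken among C7, C2, C9 and N4 in `Cl[C:1]1=[CH:9]C[CH:7]=[CH:8]1.C/[N:4]=[CH:2]/c1cccc(F)c1>>C[N:4]1[C@H:9]2C[C@H:7]([CH:8]=[C:1]2Cl)[C@@H:2]1c1cccc(F)c1`? Reading the two sides, C7-C2 forms and C9-N4 forms, so each end of the diene, C7 and C9, takes one atom of the C2-N4 double bond. That double bond is not lost altogether: C2-N4 drops to a single bond. C7-C8 and C1-C9 each drop to a single bond as well, and C8-C1 rises to a double bond. C1 keeps its chlorine, N4 keeps its methyl group and C2 keeps its fluorophenyl ring. The methylene carbon that stands between C7 and C9 in the five-membered ring of the diene ends up as a one-carbon bridge in the product.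

As drawn, from left to right, this step is a hetero-Diels-Alder reaction of a diene with a heterodienophile.

The calculation locates an endo saddle point for this step, with the reacting atoms in a ring of six atoms. The saddle point and the minima on both sides were optimised at B3LYP-D3(BJ)/def2-SVP, and each of the other levels named below is a single point on those geometries. How high is the barrier, and what is the reaction energy? How far does each number differ from level to level, with the structures kept as they are?

Here the level is B3LYP-D3(BJ)/def2-SVP in the gas phase, energies are told in electronic energy and a barrier is measured from the separated molecules, save where something else is named. Reaching the saddle point takes a 20.2 kcal/mol barrier in electronic energy above the separated molecules at B3LYP-D3(BJ)/def2-SVP in the gas phase. The product side comes with a reaction energy that comes to -13.9 kcal/mol in electronic energy between the separate, relaxed molecules of the two sides at B3LYP-D3(BJ)/def2-SVP in the gas phase.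

Start the single points with B3LYP-D3(BJ)/6-31G(d), which swaps the basis set. The step now shows a 20.6 kcal/mol barrier in electronic energy above the separated molecules at B3LYP-D3(BJ)/6-31G(d)//B3LYP-D3(BJ)/def2-SVP in the gas phase. Beside that stands a reaction energy that comes to -12.7 kcal/mol in electronic energy between the separate, relaxed molecules of the two sides at B3LYP-D3(BJ)/6-31G(d)//B3LYP-D3(BJ)/def2-SVP in the gas phase. How far apart are the two barriers? Set against B3LYP-D3(BJ)/def2-SVP, B3LYP-D3(BJ)/6-31G(d)//B3LYP-D3(BJ)/def2-SVP moves the barrier, counted from the separated molecules, by 0.4 kcal/mol: the two values count as about the same; both barriers are in electronic energy in the gas phase.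

Now return to the first basis set and swap the functional, which gives PBE0-D3(BJ)/def2-SVP. The step shows a 17.5 kcal/mol barrier in electronic energy above the separated molecules at PBE0-D3(BJ)/def2-SVP//B3LYP-D3(BJ)/def2-SVP in the gas phase. Beside that stands a reaction energy that comes to -23.3 kcal/mol in electronic energy between the separate, relaxed molecules of the two sides at PBE0-D3(BJ)/def2-SVP//B3LYP-D3(BJ)/def2-SVP in the gas phase. What is the shift this time? Set against B3LYP-D3(BJ)/def2-SVP, PBE0-D3(BJ)/def2-SVP//B3LYP-D3(BJ)/def2-SVP lowers the barrier, counted from the separated molecules, by 2.7 kcal/mol; both barriers are in electronic energy in the gas phase.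

The last single point swaps both functional and basis set. Here the step shows a 26.0 kcal/mol barrier in electronic energy above the separated molecules at M06-2X/def2-TZVP//B3LYP-D3(BJ)/def2-SVP in the gas phase. Beside that stands a reaction energy that comes to -12.8 kcal/mol in electronic energy between the separate, relaxed molecules of the two sides at M06-2X/def2-TZVP//B3LYP-D3(BJ)/def2-SVP in the gas phase. And the shift for this one? Set against B3LYP-D3(BJ)/def2-SVP, M06-2X/def2-TZVP//B3LYP-D3(BJ)/def2-SVP raises the barrier, counted from the separated molecules, by 5.8 kcal/mol; both barriers are in electronic energy in the gas phase.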